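What can be read off the drawings before any number is asked for? The hydrogen member is `N[CH:4]1[C:8](=O)[NH:9][CH2:2]1`, a ring of four atoms, and its step is `N[CH:4]1[C:8](=O)[NH:9][CH2:2]1>>N[CH:4]=[CH2:2].O=[C:8]=[NH:9]`. C4 bears an amino group, C8 bears the carbonyl oxygen, N9 bears a hydrogen, and C2 is a methylene group. In the methyl member, `C[CH:2]1[NH:9][C:8](=O)[CH:4]1N`, one hydrogen on C2 is replaced by a methyl group and nothing else is altered. C4-C8 breaks and C2-N9 breaks, and the four reacting atoms form a ring of four at the saddle point. The varied group sits directly on a reacting atom, the carbon of the breaking C2-N9 bond.

What would one say of the barrier from the structures alone? The forecaster reasoned that N9 would keep the electron pair as its bond to C2 lengthens, so that C2 would take on some positive character. It thought that the amino group on C4 would help by donating toward C2. A methyl group on C2 should stabilise such a carbon, and the forecaster expected the methyl member to have the lower barrier. It reasoned that a single methyl group is a weak donor, so the gap should be small.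

To test this one has to know what kind of energy is meant: the level is B3LYP-D3/TZVP in the gas phase and the energies are given in electronic energy, unless something else is named; a barrier is counted from the reactant as the data set optimised it on its own. The energies are the RGD1 data set's own, at B3LYP-D3/TZVP; the set assigned each saddle point to its reaction with a trained classifier and reports no path followed from any of them at a DFT level; bond orders and charges are ours, at B3LYP-D3(BJ)/def2-SVP on the data set's geometries. On the effect of the one change, the calculation gives that the barrier in electronic energy at B3LYP-D3/TZVP in the gas phase (above the reactant as the data set optimised it on its own) of the methyl member lies 3.6 kcal/mol below that of the hydrogen member. On which member it is: the blind forecast that the methyl member would have the lower barrier holds: the barrier in electronic energy at B3LYP-D3/TZVP in the gas phase (above the reactant as the data set optimised it on its own) for the hydrogen member, 48.5 kcal/mol, is higher than that for the methyl member, 44.9 kcal/mol. On the size of the gap: the blind forecast of 2.5 kcal/mol for the gap by which the methyl member would lie below the other, both barriers taken in electronic energy at B3LYP-D3/TZVP in the gas phase (above the reactant as the data set optimised it on its own), came out 1.1 kcal/mol too small, which counts as a hit.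

What does each saddle point look like? A convention is needed here: by bond order is meant the Wiberg bond order in the IAO basis, by charge the IAO charge, at B3LYP-D3(BJ)/def2-SVP on the data set's geometries. The methyl group stands on C2. The bond to ask about next is C2-N9. According to the calculation, the share of its change in bond order that C2-N9 has made at the transition state of the hydrogen member, 71%, is smaller than that at the transition state of the methyl member, 78%. How does that bond stand against its partner within each member? The bond orders say that at the transition state of the hydrogen member, C2-N9 is further along than C4-C8, and at the transition state of the methyl member, C2-N9 is further along than C4-C8. What charge sits on the two atoms of that bond? On the carbon, the calculation finds that the charge on C2 at the transition state of the hydrogen member, -0.10 e, is more negative than that at the transition state of the methyl member, 0.08 e. On the nitrogen, the charge on N9 at the transition state of the methyl member, -0.59 e, is more negative than that at the transition state of the hydrogen member, -0.56 e. And the other side of the ring? There the calculation finds that the two members are about the same in the share of its change in bond order that C4-C8 has made, the charge on C4 and the charge on C8, all at the transition state. On the position of the saddle point, the transition state is central in both members. What remains to be known is the energy of the product side, and the calculation gives that the reaction energy in electronic energy at B3LYP-D3/TZVP in the gas phase (between the molecules of the two sides, each as the data set optimised it on its own) for the methyl member, 3.7 kcal/mol, is higher than that for the hydrogen member, 0.8 kcal/mol.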